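Look at the reacting atoms as drawn, and at what sits on them: `CC(=O)[C:6]#[N+:2][O-:4].c1csc([CH:1]=[CH2:3])n1>>CC(=O)[C:6]1=[N:2][O:4][CH2:3][C@@H:1]1c1nccs1`. As drawn, from left to right, this step is a 1,3-dipolar cycloaddition of a nitrile oxide to an alkene.

Start with the nitrile oxide, `CC(=O)[C:6]#[N+:2][O-:4]`. What sits on its carbon? C6 bears an acetyl group, a carbonyl carbon with a methyl group on it, and that carbonyl carbon stands directly next to the reacting carbon. C6 is triply bonded to N2, N2 carries the formal plus charge, and O4, bound to N2, carries the formal minus charge. You have a chain of three atoms, then, with C6 and O4 as its two ends.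

And the other partner? The alkene `[CH2:3]=[CH:1]c1nccs1` has a thiazole ring on one end. C1 is the substituted alkene carbon: it carries one hydrogen and the thiazole ring, joined through the ring carbon that stands between the sulfur and the ring nitrogen. C3 is the other end of the alkene, a methylene end.

Which bonds have to change? Two bonds form, C6-C1 and O4-C3: the carbon with the acetyl group joins the carbon with the thiazole ring, and the oxygen joins the methylene end. C6-N2 drops to a double bond, and C1-C3 drops to a single bond.

What does that leave you with? The product `CC(=O)[C:6]1=[N:2][O:4][CH2:3][C@@H:1]1c1nccs1` has a new five-membered ring, running C6, N2, O4, C3, C1, and the formal charges are gone. C6 keeps its acetyl group, C1 is now a stereocentre bearing the thiazole ring and one hydrogen, and C3 is a methylene group bound to O4.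

Electronic energies in the gas phase, barriers from the separated molecules; both levels on geometries from B3LYP-D3(BJ)/def2-SVP. This step's barrier reads 15.3 kcal/mol at B3LYP/def2-SVP and 6.7 kcal/mol at B3LYP-D3(BJ)/def2-SVP, a move by -8.6 kcal/mol. Of its class 1,453 steps are computed alike: for them that move has a median of -7.7 kcal/mol, and eight of ten lie between -9.1 kcal/mol and -6.3 kcal/mol: this step lies inside that span. What to allow for on a next step of this class computed alike: 1.4 kcal/mol around the barrier at B3LYP/def2-SVP with the class's median added, as in eight of ten or more of these steps. For this step too the sum came within the allowance: 7.6 kcal/mol, 0.9 kcal/mol from its barrier at B3LYP-D3(BJ)/def2-SVP.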